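`COC(OC)[C@H:2](C(C)C)[C:8](=O)[N:4]=[N+:1]=[N-:9]>>COC(OC)[C@H:2](C(C)C)[N:4]=[C:8]=O.[N:1]#[N:9]`

`CC(C)[C@H:2](C(C)(C)C)[C:8](=O)[N:4]=[N+:1]=[N-:9]>>CC(C)[C@H:2](C(C)(C)C)[N:4]=[C:8]=O.[N:1]#[N:9]`

The two reactions shown share their class: either one, taken from left to right as drawn, is a Curtius rearrangement.

Both reactions involve the same five labelled atoms, C2, C8, N4, N1 and N9, and the same bonds among them change. On the left-hand side of each stands one molecule, an acyl azide: C2 is bonded to the carbonyl carbon C8, C8 is bonded to N4, and N4 begins the three-nitrogen chain N4, N1, N9. On the right-hand side stand two molecules: an isocyanate, in which C2 is bonded to N4 and N4 to C8, and a nitrogen molecule made of N1 and N9. The right-hand side has one bond that the left-hand side lacks: C2-N4 forms. Two bonds are gone: C2-C8 breaks and N4-N1 breaks. C8-N4 rises to a double bond, and N1-N9, drawn double on the left, is drawn triple on the right. The one group that is changed sits on C2: the dimethoxymethyl member has a dimethoxymethyl group there, the tert-butyl member a tert-butyl group. C2 is itself an atom whose bonds change, so on both sides the group stands directly on a reacting atom: next to C8 on the left, next to N4 on the right.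

Either member's reaction energy is a difference between the separate, relaxed molecules of the two sides: right-hand side less left-hand side; reaction energies are ranked with their signs, the more negative being the lower, and not ranked at 1.0 kcal/mol or less apart; gas phase and electronic energy are common to the four reaction energies; the same structures, those optimised at B3LYP-D3(BJ)/def2-SVP, are used at both levels.

At M06-2X/def2-TZVP the dimethoxymethyl member shows a reaction energy of -52.9 kcal/mol, the tert-butyl member one of -55.1 kcal/mol; the difference comes to 2.2 kcal/mol, and the lower value belongs to the tert-butyl member.

The dimethoxymethyl member's reaction energy at ωB97M-V/def2-TZVP amounts to -53.4 kcal/mol, the tert-butyl member's to -55.0 kcal/mol; the tert-butyl member's reaction energy is the lower of the two, by 1.6 kcal/mol.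

On paper, the tert-butyl member's reaction forwards and the dimethoxymethyl member's backwards add up to an exchange, whose energy is the tert-butyl member's reaction energy less the dimethoxymethyl member's.

On going from M06-2X/def2-TZVP to ωB97M-V/def2-TZVP the reaction energy of the dimethoxymethyl member shifts by -0.5 kcal/mol, the one of the tert-butyl member by +0.1 kcal/mol: the difference goes from -2.2 kcal/mol to -1.6 kcal/mol, a change of 0.6 kcal/mol.

Within the class (297 counted pairs from 203 reactions), signs aside, the median is 0.2 kcal/mol for a reaction energy's shift and 0.1 kcal/mol for a difference's change, and 0.3 kcal/mol bounds the change in eight pairs out of ten; 143 pairs can be ranked at M06-2X/def2-TZVP, and at ωB97M-V/def2-TZVP the ranking is unchanged in 138, reversed in none and lost, as too close, in 5; this pair is part of that count.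

Given a further pair from this class, the difference at ωB97M-V/def2-TZVP can be put equal to the one at M06-2X/def2-TZVP, a rule that is off by 0.3 kcal/mol or less eight times out of ten; of the 143 ranked pairs the ranking survives in 138; single reaction energies are shifted at least twice as much, 0.2 kcal/mol against 0.1 kcal/mol in the median; agreement between the two settings is counted; the accuracy of either level is a separate matter.

Carried over unchanged, this pair's difference would be off by 0.6 kcal/mol, outside the 0.3 kcal/mol allowed; the tert-butyl member stays the lower member, at M06-2X/def2-TZVP and at ωB97M-V/def2-TZVP.

How often such an estimate holds was counted on some computed cases of the class; for further cases it may hold less often.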